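One bond has to be made in `COC(OC)[C:2]([N-:9][N+:1]#[C:3]C)=[O:6]>>COC(OC)[c:2]1[n:9][n:1][c:3](C)[o:6]1` and none has to be broken outright: the carbonyl oxygen O6 closes onto C3, and C3-O6 is the new bond. The reactant is an open-chain, overall neutral molecule drawn with separated formal charges, a positive one on N1 and a negative one on N9. N1 is joined to C3 by a triple bond and to N9 by a single bond, and N9 is joined by a single bond to the carbonyl carbon C2. The atoms C3 and O6 are the two ends of the chain C3, N1, N9, C2, O6. C3 bears a methyl group. C2 bears, beside O6 and N9, a carbon that carries two methoxy groups and one hydrogen. The other changes are changes of bond order along the chain. C2-O6 drops to a single bond. N9-C2 rises to a double bond. C3-N1, triple in the reactant, is drawn double in the product, and the formal charges on N1 and N9 are gone. The product is a neutral five-membered ring of two carbon atoms, two nitrogen atoms and one oxygen atom, with two double bonds in it.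

The numbers of 30 reactions of our own computing, each, as drawn, a ring closure of an N-acyl nitrile imine to a 1,3,4-oxadiazole, stand together on a card (a summary in numbers, counted over reactions of one class) of this reaction's class; all of them start from a nitrile imine whose nitrile carbon bears a carbon group and whose end nitrogen bears an acyl group, an alkoxycarbonyl group or a carbonyl group with a group bound through sulfur. All energies here are electronic, at ωB97M-V/def2-TZVP//B3LYP-D3(BJ)/def2-SVP in the gas phase, and a barrier is measured from the minimum at the reactant end of the path. The card's barriers have a median of 4.9 kcal/mol; eight of ten lie between 4.3 kcal/mol and 5.7 kcal/mol. The card checks itself: one member is left out and estimated by the median of the rest, and so each in turn; the mean miss is 0.6 kcal/mol, and for 93% of the members the estimate comes within two kcal/mol. Without this reaction in the count the card's median, its estimate, is 4.9 kcal/mol. 4.4 kcal/mol is the barrier from this reaction's own calculation. This reaction's barrier falls at the lower edge of the span of eight of ten of the card's barriers, within 0.1 kcal/mol of that end. By 0.5 kcal/mol the estimate is too high: a miss about as large as the card's mean error, 0.6 kcal/mol. At the saddle point, for C3-O6 the card's middle eight tenths run from 2.26 Å to 2.33 Å, the card's estimate is 2.32 Å, the calculated length 2.34 Å.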